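The question asks which bonds change in this step of an allylboron compound and what its barrier comes to in two kinds of calculation, set beside the other steps of its class. In `C[B:3](C)[CH2:8]/[CH:6]=[CH:5]\c1ccc(Br)cc1>>C[B:3](C)[C@@H:5](c1ccc(Br)cc1)[CH:6]=[CH2:8]`, boron B3 carries two methyl groups and is bonded to the methylene carbon C8. C8 is joined to C6, and C6 and C5 share the double bond of the reactant, each of them bearing one hydrogen. C5 carries a para-bromophenyl ring, whose bromine stands opposite the ring carbon bonded to C5. As drawn, from left to right, this step is a 1,3-borotropic shift of an allylboron compound.

The reactant `C[B:3](C)[CH2:8]/[CH:6]=[CH:5]\c1ccc(Br)cc1` has three bonds from B3 to carbon: two to the methyl groups and one to C8. As drawn, C8 and the bromophenyl ring stand on the same side of the C6-C5 double bond. B3 and C5 are linked through the two carbons C8 and C6, and no direct bond joins them. Neither structure as drawn holds a formal charge, and the two are isomers. The methyl groups stay on B3, the bromophenyl ring stays on C5, and each hydrogen stays on its carbon. The change is confined to the four atoms B3, C8, C6 and C5. One bond forms and one breaks: B3-C5 forms, and B3-C8 breaks. The other two bonds are kept and change their order: C8-C6 rises to a double bond, and C6-C5 drops to a single bond. The product `[CH2:8]=[CH:6][C@@H:5]([B:3](C)C)c1ccc(Br)cc1` has a new vinyl group, with C8 as its methylene end. C5 now bears B3, the bromophenyl ring, C6 and one hydrogen, and it is a stereocentre, drawn as one enantiomer.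

The geometries come from B3LYP-D3(BJ)/def2-SVP; the barriers, electronic energies in the gas phase, count from the reactant at its lowest located minimum. Between B3LYP/def2-SVP and B3LYP-D3(BJ)/def2-SVP this step's barrier moves by -2.0 kcal/mol: from 18.8 kcal/mol to 16.8 kcal/mol. Eight of ten of the 47 steps of its class computed alike show a move between -3.0 kcal/mol and -1.5 kcal/mol, with a median of -2.5 kcal/mol: this step lies inside that span. The barrier at B3LYP/def2-SVP with the class's median added came within 1.0 kcal/mol of the barrier at B3LYP-D3(BJ)/def2-SVP in eight of ten or more of these steps: allow for as much on a next step of the class. On this step itself 18.8 kcal/mol with the median added gives 16.3 kcal/mol, 0.5 kcal/mol from the 16.8 kcal/mol at B3LYP-D3(BJ)/def2-SVP: within that allowance.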